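A: The forecaster had the two drawn structures, `N[O:6][C:3](=[O:5])/[C:7](N)=[N:2]/O` and `N[O:6][N:2](O)[C:7](N)=[C:3]=[O:5]`, the list of bonds that change, and the method to be used. It had no geometry, no energy and no bond order of the saddle point.

B: Then read me the step off the drawing.

A: O6 carries an amino group and is bonded to the carbonyl carbon C3. C3 is joined to C7, and C7 is doubly bonded to N2, which bears a hydroxyl group. C7 also holds an amino group. In the step C3-O6 breaks and O6-N2 forms. What remains on the carbon side is drawn as a chain of C7, C3 and O5 with two cumulated double bonds.

B: And the reacting atoms?

A: C3, C7, N2 and O6 form a ring of four atoms at the transition state.

B: How did the forecaster get from there to a barrier?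

A: The forecaster reasoned that a four-centred shift of a heteroatom would give poor overlap for a single-step migration. It thought that the lone pair on O6 would have to reach N2 while the bond to C3 was still largely intact. It expected the conjugation between the carbonyl group and O6 to be paid for before the new bond could return much. The forecaster judged that the substituents would help only slightly. On all this it expected a high barrier.

B: And the position of the saddle point?

A: The forecaster argued that the new oxygen-nitrogen bond would be a weak one, so the product should lie well above the reactant. It concluded that the transition state would therefore lean toward the product. The breaking bond was expected to be strongly stretched, and the forming bond was expected to be already fairly short.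

B: Now the geometry. Where does the incoming oxygen stand?

A: The optimised saddle point has O6-N2 at 1.80 Å at the transition state, to be set beside O6-N2 at 1.42 Å at the product end of the path. On that distance, the blind forecast of 1.90 Å for O6-N2 at the transition state was 0.10 Å too long, which counts as a hit.

B: The departing bond next.

A: The path starts with C3-O6 at 1.33 Å at the reactant end of the path, and the saddle point shows C3-O6 at 1.87 Å at the transition state. The forecast of 1.98 Å for C3-O6 was 0.11 Å too long, which counts as a hit.

B: What moves in the imaginary mode?

A: The structure has a single imaginary frequency of 306i cm-1. Within that mode C3-O6 makes up 60% of the stretching of the two forming and breaking bonds in the imaginary mode, and O6-N2 makes up 40% of the stretching of the two forming and breaking bonds in the imaginary mode.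

B: Lengths are one measure. How far have the bonds come in electronic terms?

A: A convention before that: the charges are IAO charges and the bond orders are of Wiberg's kind, in the IAO basis, at B3LYP-D3(BJ)/def2-SVP. In the calculation O6-N2 has made 59% of its change in bond order at the transition state, and C3-O6 has made 69% of its change in bond order.

B: And the mean of the two?

A: On average the two forming and breaking bonds stand at 64% of their change in bond order. As to where on the path the saddle point lies, the blind forecast that the transition state would be late holds: the transition state is late.

B: The bonds that only change their order?

A: At that point the analysis finds a C7-N2 bond order of 1.04 at the transition state, a C3-C7 bond order of 1.46 and a C3-O5 bond order of 1.90.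

B: Does charge move onto or off the nitrogen?

A: N2 goes from a charge of -0.17 e on N2 at the reactant end of the path to a charge of 0.04 e on N2 at the transition state. For O6 the same pair of points gives a charge of -0.22 e on O6 at the reactant end of the path and a charge of -0.25 e on O6 at the transition state.

B: Then the energies. State the convention.

A: For all of them the level is ωB97M-V/def2-TZVP//B3LYP-D3(BJ)/def2-SVP in the gas phase and the energies are given in electronic energy, unless something else is named; a barrier is counted from the minimum at the reactant end of the path. The two ends of the path are separated by a 74.6 kcal/mol reaction energy in electronic energy between the minima at the two ends of the path at ωB97M-V/def2-TZVP//B3LYP-D3(BJ)/def2-SVP in the gas phase.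

B: How high is the climb to the four-membered saddle point?

A: The computed profile has a barrier in electronic energy above the minimum at the reactant end of the path at ωB97M-V/def2-TZVP//B3LYP-D3(BJ)/def2-SVP in the gas phase that comes to 93.3 kcal/mol. Against that number, the blind forecast of 45.0 kcal/mol for the barrier in electronic energy above the minimum at the reactant end of the path at ωB97M-V/def2-TZVP//B3LYP-D3(BJ)/def2-SVP in the gas phase was 48.3 kcal/mol too low.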